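Look at the step on the board with me: `ClC(Cl)(Cl)[C:3](=[NH:2])[O:9][CH2:6]/[CH:5]=[CH:7]/c1ccoc1>>ClC(Cl)(Cl)[C:3]([NH:2][C@H:7](c1ccoc1)[CH:5]=[CH2:6])=[O:9]`. On seeing this, the forecaster reasoned that a carbon-nitrogen double bond plus a carbon-oxygen single bond would give way to the much more stable amide pairing of a carbon-oxygen double bond and a carbon-nitrogen single bond. The step drawn here, read from left to right, is a [3,3]-sigmatropic rearrangement of an allylic imidate to an amide (the Overman type).

Now read the drawing for yourself. N2 is joined to C3, C3 to O9, O9 to C6, C6 to C5 and C5 to C7, so the two ends of that chain are N2 and C7. C3 carries the trichloromethyl group, and C7 carries the furan ring. In the drawn step, N2-C7 forms and O9-C6 breaks. C3-O9 rises to a double bond while N2-C3 drops to a single bond. C6-C5 rises to a double bond while C5-C7 drops to a single bond.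

Where would the barrier land? The forecaster weighed the two groups against each other. It reasoned that the trichloromethyl group would make N2 less basic and, mistakenly, that it would slightly raise the cost of breaking the carbon-oxygen bond, when in fact this electron-withdrawing group makes the imidate a better leaving group. It expected the furyl group on C7 to conjugate with developing positive and radical character at that carbon. That should lower the barrier a little next to an unsubstituted allyl system. The forecaster judged these effects and settled on one figure for the barrier.

What about the shape of the saddle point? The forecaster reasoned that the furan ring would stabilise charge at C7, so the transition state should be asynchronous. It expected the breaking bond to be well on its way while the forming bond would still be long. The forecaster assumed a definite length for each, with N2-C7 the longer of the two. It judged that one bond partly broken and the other partly formed in an exothermic step would make the transition state central.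

You now have every guess in front of you, so let us turn to the calculation. Unless something else is named, barriers are counted from the minimum at the reactant end of the path and given in electronic energy, in the gas phase, at ωB97M-V/def2-TZVP//B3LYP-D3(BJ)/def2-SVP.

How high is the step? The calculation gives a 34.9 kcal/mol barrier at ωB97M-V/def2-TZVP//B3LYP-D3(BJ)/def2-SVP in the gas phase, in electronic energy, above the minimum at the reactant end of the path. The blind forecast of 26.0 kcal/mol for the barrier in electronic energy above the minimum at the reactant end of the path at ωB97M-V/def2-TZVP//B3LYP-D3(BJ)/def2-SVP in the gas phase came out 8.9 kcal/mol too low. For the whole step, the computed figure is a reaction energy of -12.6 kcal/mol at ωB97M-V/def2-TZVP//B3LYP-D3(BJ)/def2-SVP in the gas phase, in electronic energy, between the minima at the two ends of the path.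

Next, the geometry. Take the breaking bond, with O9-C6 measuring 1.45 Å at the reactant end of the path, then O9-C6 measuring 2.08 Å at the transition state. The forecast of 2.05 Å for O9-C6 came out 0.03 Å too short, which counts as a hit. Now the forming bond: the path ends with N2-C7 measuring 1.47 Å at the product end of the path, and the saddle point has N2-C7 measuring 2.28 Å at the transition state. The forecast of 2.30 Å for N2-C7 came out 0.02 Å too long, which counts as a hit.

What motion crosses the saddle point? The optimised structure has a single imaginary frequency of 337i cm-1. N2-C7 makes up 44% of the stretching of the two forming and breaking bonds in the imaginary mode, and O9-C6 makes up 56% of the stretching of the two forming and breaking bonds in the imaginary mode. At the transition state the reacting atoms form a ring of six atoms, in a chair.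

How far have the bonds come by then? To answer that you need the terms: bond orders are Wiberg bond orders in the IAO basis and charges are IAO charges, at B3LYP-D3(BJ)/def2-SVP. For the two bonds that form and break, the saddle point has a bond order of 0.30 for O9-C6 at the transition state and a bond order of 0.25 for N2-C7. Around the ring you find a bond order of 1.43 for C3-O9 and a bond order of 1.55 for N2-C3. The remaining pair stands at a bond order of 1.50 for C6-C5 and a bond order of 1.41 for C5-C7.

Now the two heteroatoms. The oxygen goes from -0.33 e on O9 at the reactant end of the path to -0.44 e on O9 at the transition state, and the nitrogen goes from -0.49 e on N2 at the reactant end of the path to -0.47 e on N2 at the transition state.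

And the sequence along the path? The path has a single stage, and along the path O9-C6 changes before N2-C7. O9-C6 has covered 67% of the way to its product bond order at the transition state, and N2-C7 has covered 26% of the way to its product bond order. The two forming and breaking bonds have made 47% of their change in bond order on average. The blind forecast that the transition state would be central holds: this is a central transition state.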